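Question: for the ring closure of `C=C/C=C/COC/C=C/OC` to `CO[C@@H]1CC=C[C@@H]2COC[C@H]21` through the trans transition state, how high is the barrier, how long are the two forming bonds at the saddle point, and where along the way does that saddle point lie?

The forecaster could see the drawn structures, the list of changing bonds, the method and the medium; no energy, no length and no bond order from the calculation was in view. The structures themselves say this much. With labels the reaction reads `CO/[CH:7]=[CH:1]/COC/[CH:8]=[CH:5]/[CH:4]=[CH2:3]>>CO[C@@H:7]1[CH2:3][CH:4]=[CH:5][C@@H:8]2COC[C@H:1]21`. The four carbons C8, C5, C4 and C3 make up a butadiene unit with a methylene end at C3. The double bond C7-C1 carries a methoxy group on C7. From C1 a chain of a methylene group, an ether oxygen and a second methylene group runs to C8. C3-C7 forms and C8-C1 forms, and C4-C5 rises to a double bond, while C7-C1, C3-C4 and C5-C8 drop to single bonds. The product holds a six-membered carbon ring fused to a five-membered ring that contains the ether oxygen.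

The forecaster reasoned that the methoxy group would make the double bond electron rich, with its nucleophilic end at C1. It reasoned that the butadiene unit has no activating group, so that the stronger orbital interaction should run from C1 into the ends of the diene. The forecaster thought that the chain would also draw C1 toward C8. From both effects it expected C8-C1 to be the tighter contact at the saddle point and C3-C7 the more stretched one. For the barrier, the forecaster judged the pairing of the two partners mismatched and expected this to make the climb costlier than in an activated case. It reasoned that the trans approach with so few atoms in the chain should be the more awkward way of folding, and that this would add to the cost. With one contact further on than the other and the diene still close to its original alternation, the forecaster pictured a saddle point midway between the two ends of the path.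

Now the geometry of the saddle point. In the optimised structure the bond at the methylene end is found as C3-C7 at 2.34 Å at the transition state. For this contact, the forecast of 2.40 Å for C3-C7 was 0.06 Å too long, which counts as a hit. The bond next to the chain appears as C8-C1 at 2.13 Å. The forecast of 2.12 Å for C8-C1 was 0.01 Å too short, which counts as a hit.

The energy comes next, and its convention has to be fixed: unless something else is named, an energy here is an electronic energy at ωB97M-V/def2-TZVP on geometries from B3LYP-D3(BJ)/def2-SVP in the gas phase, and a barrier is counted from the reactant at its lowest located minimum. The climb to the trans saddle point comes out as a 33.2 kcal/mol barrier in electronic energy above the reactant at its lowest located minimum at ωB97M-V/def2-TZVP//B3LYP-D3(BJ)/def2-SVP in the gas phase. Against that number, the blind forecast of 26.0 kcal/mol for the barrier in electronic energy above the reactant at its lowest located minimum at ωB97M-V/def2-TZVP//B3LYP-D3(BJ)/def2-SVP in the gas phase was 7.2 kcal/mol too low.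

What remains is the place of the saddle point along the path. A word on the measures used: the bond orders are of Wiberg's kind, in the IAO basis and the charges are IAO charges, at B3LYP-D3(BJ)/def2-SVP. By the computed bond orders, C3-C7 has covered 34% of the way to its product bond order at the transition state, and C8-C1 has covered 40% of the way to its product bond order. On average the two forming bonds stand at 37% of their change in bond order. On the question of position, the blind forecast that the transition state would be central does not hold: this is an early transition state.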